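`Clc1ccc([C:5]2=[C:8](Cl)[C@H:4]3CC[C@@H:3]2[C:7]3=[O:6])cc1`

Look at the bridge first. In the starting ketone the carbonyl carbon C7 is a one-atom bridge between the two bridgehead carbons C3 and C4, and O6 is double-bonded to C7. Next to C3 stands C5, which carries the chlorophenyl group. Next to C4 stands C8, which carries a chlorine. C5 and C8 are joined by a double bond, and the remaining link between C3 and C4 is a two-carbon chain with hydrogens alone on it.

The reaction as drawn is `Clc1ccc([C:5]2=[C:8](Cl)[C@H:4]3CC[C@@H:3]2[C:7]3=[O:6])cc1>>[O+:6]#[C-:7].Clc1ccc([C:5]2=[CH:3]CC[CH:4]=[C:8]2Cl)cc1`.

The step drawn here, read from left to right, is a cheletropic loss of carbon monoxide from a cyclic ketone to a diene.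

Reading the drawing, C4-C7 and C3-C7 both break, C7-O6 rises to a triple bond, and C7 leaves with O6 as carbon monoxide. In the ring that stays behind, C4-C8 rises to a double bond, C5-C3 rises to a double bond, and C8-C5 drops to a single bond. That ring has six carbons.

The saddle point of this step and the minima on both sides were optimised at B3LYP-D3(BJ)/def2-SVP, and each other level here is a single point on those geometries. Anyone quoting a barrier for this step needs to name its level. How high is the barrier? How far does that number differ from level to level, first with the dispersion term taken away and then with another basis set?

The level is B3LYP-D3(BJ)/def2-SVP in the gas phase and the energies are given in electronic energy, unless something else is named; a barrier is counted from the reactant at its lowest located minimum.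

Start with the dispersion term: at B3LYP-D3(BJ)/def2-SVP, in electronic energy, the D3(BJ) dispersion term moves the barrier, counted from the reactant at its lowest located minimum, by 0.9 kcal/mol, which counts as about the same. Now the basis set. Going from B3LYP-D3(BJ)/def2-SVP to B3LYP-D3(BJ)/def2-TZVP//B3LYP-D3(BJ)/def2-SVP, in electronic energy in the gas phase, lowers the barrier, counted from the reactant at its lowest located minimum, by 3.2 kcal/mol.

As for the height of the climb itself, with the saddle point and the minima on both sides kept as optimised at B3LYP-D3(BJ)/def2-SVP, the barrier in electronic energy above the reactant at its lowest located minimum in the gas phase comes to 36.6 kcal/mol at B3LYP-D3(BJ)/def2-SVP, 37.5 kcal/mol at B3LYP/def2-SVP and 33.4 kcal/mol at B3LYP-D3(BJ)/def2-TZVP.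

What separates the two sides of the drawn reaction? The step carries a 13.7 kcal/mol reaction energy in electronic energy between the separate, relaxed molecules of the two sides at B3LYP-D3(BJ)/def2-SVP in the gas phase. Next comes a 9.5 kcal/mol reaction energy in electronic energy between the separate, relaxed molecules of the two sides at B3LYP/def2-SVP//B3LYP-D3(BJ)/def2-SVP in the gas phase. The third entry is a 7.7 kcal/mol reaction energy in electronic energy between the separate, relaxed molecules of the two sides at B3LYP-D3(BJ)/def2-TZVP//B3LYP-D3(BJ)/def2-SVP in the gas phase.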